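Question: for the addition of `N#C[C:1]#[N+:6][O-:9]` to `[CH2:5]=[C:2](CC)C(=O)OC`, how high is the barrier at each of the levels applied to one set of optimised structures, and by how much does each of the other levels differ from the level of the geometry?

At the saddle point the reacting atoms C1, N6, O9, C2 and C5 form a ring of five atoms, with the ester carbonyl group s-cis to the reacting double bond. The labelled reaction is `N#C[C:1]#[N+:6][O-:9].CC[C:2](C(=O)OC)=[CH2:5]>>CC[C@:2]1(C(=O)OC)[O:9][N:6]=[C:1](C#N)[CH2:5]1`. In `N#C[C:1]#[N+:6][O-:9]`, C1 carries a cyano group and is triply bonded to N6, which bears a formal positive charge; O9 on N6 bears the formal negative charge. In `CC[C:2](C(=O)OC)=[CH2:5]`, C2 carries an ethyl group and a methyl ester group and is doubly bonded to the methylene end C5. Two bonds form: C1-C5 is a new bond between the two carbon ends, and O9-C2 is a new bond from oxygen to the substituted carbon. Within the ring, C1-N6 drops to a double bond and C5-C2 drops to a single bond. The product `CC[C@:2]1(C(=O)OC)[O:9][N:6]=[C:1](C#N)[CH2:5]1` holds a five-membered heterocycle, and both formal charges are gone.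

The saddle point and the minima on both sides were optimised at B3LYP-D3(BJ)/def2-SVP in the gas phase; every other level is a single point on those structures. Two things are open. How high is the barrier at the geometry's own level and at each of the two other levels? By how much, and which way, does each of them differ from the geometry's own?

A convention comes before the energies: what follows is electronic energy at B3LYP-D3(BJ)/def2-SVP in the gas phase wherever nothing else is named, with each barrier counted from the separated molecules.

For the barriers, the calculation finds that, keeping the structures of the saddle point and of the minima on both sides as B3LYP-D3(BJ)/def2-SVP gave them, the barrier in electronic energy above the separated molecules in the gas phase is 6.3 kcal/mol at B3LYP-D3(BJ)/def2-SVP, 13.0 kcal/mol at B3LYP/def2-SVP and 4.7 kcal/mol at B3LYP-D3(BJ)/6-31G(d).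

The reaction energies have a paragraph of their own. The geometry's own level yields a reaction energy in electronic energy between the separate, relaxed molecules of the two sides at B3LYP-D3(BJ)/def2-SVP in the gas phase that comes to -41.5 kcal/mol. The second level in the series has a reaction energy in electronic energy between the separate, relaxed molecules of the two sides at B3LYP/def2-SVP//B3LYP-D3(BJ)/def2-SVP in the gas phase that comes to -35.1 kcal/mol. With the third comes a reaction energy in electronic energy between the separate, relaxed molecules of the two sides at B3LYP-D3(BJ)/6-31G(d)//B3LYP-D3(BJ)/def2-SVP in the gas phase that comes to -45.6 kcal/mol.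

Now the shifts against the geometry's own level, in the same order. Going from B3LYP-D3(BJ)/def2-SVP to B3LYP/def2-SVP//B3LYP-D3(BJ)/def2-SVP, in electronic energy in the gas phase, raises the barrier, counted from the separated molecules, by 6.6 kcal/mol. Going from B3LYP-D3(BJ)/def2-SVP to B3LYP-D3(BJ)/6-31G(d)//B3LYP-D3(BJ)/def2-SVP, in electronic energy in the gas phase, lowers the barrier, counted from the separated molecules, by 1.7 kcal/mol.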